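What does one chlorine atom, set on a carbon that is about to gain a bond, do to the closing of a five-membered ring?

The chloro member is drawn as `Cl[C:1]#[N+:6][O-:2].C[CH:8]=[S:3]>>C[C@@H:8]1[O:2][N:6]=[C:1](Cl)[S:3]1`. Its two reactants are `[O-:2][N+:6]#[C:1]Cl` and `CC=S`. The hydrogen member starts from `[CH:1]#[N+:6][O-:2]` and the same second molecule, and ends at `C[C@@H:8]1[O:2][N:6]=[CH:1][S:3]1`. One group differs, chlorine or hydrogen on C1, and nothing else.

Where does that group sit? Directly on a reacting atom. C1 is bonded to N6 in the reactant and takes on S3 in the product: C1-S3 forms. At the other end of the new ring, O2 meets C8, and O2-C8 forms. S3-C8 drops to a single bond, and C1-N6 drops from a triple to a double bond. The atoms C1, N6, O2, C8 and S3 make up the ring.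

Three questions stand open. What happens to the barrier? Does C1-S3 answer to the change at C1, and does O2-C8 answer at all? And where does the step end?

Energies come next: energies are given in electronic energy at ωB97M-V/def2-TZVP//B3LYP-D3(BJ)/def2-SVP in the gas phase, unless something else is named, and a barrier is counted from the separated molecules. In the calculation, going from the hydrogen member to the chloro member lowers the barrier in electronic energy above the separated molecules at ωB97M-V/def2-TZVP//B3LYP-D3(BJ)/def2-SVP in the gas phase by 3.8 kcal/mol, from 5.0 kcal/mol to 1.2 kcal/mol.

Now each member's transition state, where the five reacting atoms form a ring. For what comes next, by bond order is meant the Wiberg bond order in the IAO basis, by charge the IAO charge, at B3LYP-D3(BJ)/def2-SVP.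

The group stands on C1. The next bond to ask about is C1-S3. How far has it come in each member? The share of its change in bond order that C1-S3 has made at the transition state of the chloro member, 19%, is smaller than that at the transition state of the hydrogen member, 26%.

What of the atom that carries the group? In the optimised structures, the charge on C1 at the transition state of the chloro member, -0.06 e, is more positive than that at the transition state of the hydrogen member, -0.13 e.

Then the other new bond, O2-C8, and the atoms at that end of the ring. Here the two members are about the same in the share of its change in bond order that O2-C8 has made, the charge on O2, the charge on S3 and the charge on C8, all at the transition state.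

How does each transition state stand on the path from reactants to product? The transition state is early in both members.

Where does the step end? For the two products, the reaction energy in electronic energy between the separate, relaxed molecules of the two sides at ωB97M-V/def2-TZVP//B3LYP-D3(BJ)/def2-SVP in the gas phase for the chloro member, -57.8 kcal/mol, is lower than that for the hydrogen member, -48.6 kcal/mol.

How do the two barriers stand at the level used for the geometries? The barrier in electronic energy above the separated molecules at B3LYP-D3(BJ)/def2-SVP in the gas phase for the chloro member, -2.8 kcal/mol, is lower than that for the hydrogen member, 1.4 kcal/mol.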